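`CCC[CH2:8][CH2:7][N+:3](C)(C)[O-:2]`

Groups at the reacting atoms, as drawn: N3 carries two methyl groups and a formal plus charge, O2 on it a formal minus charge, and C8 a propyl chain: `CCC[CH2:8][CH2:7][N+:3](C)(C)[O-:2]>>CCC[CH:8]=[CH2:7].C[N:3](C)[OH:2]`. The step drawn here, read from left to right, is a Cope elimination. The left side is one molecule, `CCC[CH2:8][CH2:7][N+:3](C)(C)[O-:2]`, an amine oxide with a pentyl chain on N3. C7 is the chain's methylene carbon bound to N3, C8 the next carbon along, and H8 a hydrogen on C8. The right side is two molecules. `[CH2:7]=[CH:8]CCC` is a terminal alkene of five carbons, with C7 as its methylene end. `C[N:3](C)[OH:2]` is a neutral hydroxylamine, with the former H8 on O2. The H8-O2 bond is new on the product side. H8-C8 breaks and C7-N3 breaks. C8-C7 rises to a double bond. Geometries, harmonic frequencies and energies are all computed at B3LYP-D3(BJ)/def2-SVP in the gas phase; throughout this class one molecule becomes two; both reaction energies are differences between the separate, relaxed molecules of the two sides, product side less reactant side; each species counts as an ideal gas at 1 atm, 298.15 K. This step has an electronic reaction energy of 6.5 kcal/mol; in free energy it stands at -11.0 kcal/mol: a correction of -17.5 kcal/mol. By itself the entropy term is -14.2 kcal/mol: each of the two products has translation and rotation of its own, where the one reactant had a single share; the rest of the correction, -3.3 kcal/mol, is zero-point energy and thermal enthalpy. Over all 8,144 computed steps in which one molecule becomes two, whatever their class, none larger than 24 non-hydrogen atoms, the corrections have their median at -15.1 kcal/mol; -17.1 kcal/mol to -13.3 kcal/mol holds four in five; a step of an unknown class can go by this: take 15.1 kcal/mol off its electronic reaction energy, give or take 2.0 kcal/mol. That margin comes from the steps counted, most of which lose a small molecule, and does not hold for every class: many steps that split a molecule take off about 18 kcal/mol. Within the class, over 66 counted steps, the correction has its median at -17.1 kcal/mol; -18.4 kcal/mol to -16.2 kcal/mol holds four of five; this step lies inside that range. The finer rule puts the reaction energy in free energy of a further step of the class at its electronic reaction energy less 17.1 kcal/mol, margin 1.3 kcal/mol, that range's farthest reach from its median; both margins are on the correction between the two kinds of energy, neither on the level's own error. On this step the coarser rule gives -8.6 kcal/mol against -11.0 kcal/mol computed: 2.4 kcal/mol apart, outside the coarser rule's margin of 2.0 kcal/mol. The class's rule yields 6.5 kcal/mol less 17.1 kcal/mol, that is -10.6 kcal/mol, and leaves 0.4 kcal/mol to the computed -11.0 kcal/mol: inside the class's margin of 1.3 kcal/mol; on this step the class's rule is the closer of the two.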